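Question: which bonds change in the step below, between which labelled atoms, and how high is its barrier?

As drawn, `C[C:6]#[N+:2][C-:9](c1ccc(Br)cc1)[CH:7]=[CH2:3]>>C[C:6]1=[N:2][C:9](c2ccc(Br)cc2)=[CH:7][CH2:3]1` carries a methyl group on C6 and a para-bromophenyl group on C9. The step drawn here, read from left to right, is a 1,5-electrocyclisation of a C-vinyl nitrile ylide.

The reactant `[CH2:3]=[CH:7][C-:9]([N+:2]#[C:6]C)c1ccc(Br)cc1` is an open chain of five reacting atoms, and their order along it is C6, N2, C9, C7, C3. C6 has two neighbours, the methyl carbon and N2, and a triple bond joins it to N2. N2 carries the formal positive charge and bears no group of its own. C9 carries the formal negative charge and has three neighbours: N2, C7 and a carbon of the aromatic ring. The bromine stands on that ring, para to the carbon attached to C9, so it sits on no reacting atom. C7 bears one hydrogen and is joined by a double bond to C3, the methylene end of the vinyl group. C6 and C3, the two ends of the chain, share no bond in the reactant.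

One bond forms in this step and none breaks: C6-C3 is the new bond. C6-N2 drops to a double bond. C7-C3 drops to a single bond. C9-C7 rises to a double bond.

The product `C[C:6]1=[N:2][C:9](c2ccc(Br)cc2)=[CH:7][CH2:3]1` holds a five-membered ring of one nitrogen and four carbons. In it C3 is a methylene group with two hydrogens, C6 still bears the methyl group, C9 still bears the para-bromophenyl group, C7 still bears its one hydrogen, and the structure as drawn carries no formal charge.

Counted from the reactant at its lowest located minimum; in this class one molecule passes through the saddle point; all at B3LYP-D3(BJ)/def2-SVP, geometries and harmonic frequencies too, as an ideal gas at 298.15 K and 1 atm. Added here are the changes in zero-point energy and thermal enthalpy and the entropy term, which is minus the temperature times the change in entropy. This reaction's barrier: 11.4 kcal/mol in electronic energy, 12.2 kcal/mol in free energy; the correction is +0.8 kcal/mol. The entropy term alone comes to +2.0 kcal/mol: a single molecule keeps its translation and nearly all its rotation on the way to the saddle point. In the 66 reactions counted for this class the median correction is +0.7 kcal/mol, four in five from -0.2 kcal/mol to +1.0 kcal/mol; here it lies inside that range. A margin of 0.9 kcal/mol around the electronic barrier plus 0.7 kcal/mol took in at least four in five of these reactions: keep it for a further reaction. Here: 12.1 kcal/mol by the sum, 12.2 kcal/mol by the calculation: 0.1 kcal/mol apart, inside the margin.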